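`CC[C:6]1=[CH:8][C:1](=O)[C@@H:9]1[Si](C)(C)C>>CC/[C:6]([CH:8]=[C:1]=O)=[CH:9]\[Si](C)(C)C`

`COC[C:6]1=[CH:8][C:1](=O)[C@@H:9]1[Si](C)(C)C>>COC/[C:6]([CH:8]=[C:1]=O)=[CH:9]\[Si](C)(C)C`

Taken from left to right as drawn, each of the two reactions is an electrocyclic ring opening of a cyclobutenone to a vinylketene.

Both the ethyl member and the methoxymethyl member share the same core on each side of the arrow. The left-hand side of each is a four-membered carbon ring that holds a ketone and one double bond. In that ring, C1 carries the carbonyl oxygen, C9 carries a hydrogen and the trimethylsilyl group, and C8-C6 is the double bond. The right-hand side of each is an open chain with no ring: C1 is now the central carbon of a ketene end, and C9 is a double-bonded carbon with the trimethylsilyl group on it. In both reactions C1-C9 breaks. C1-C8 rises to a double bond, and C6-C9 rises to a double bond. C8-C6 drops to a single bond. The one group that is changed is the group on C6: ethyl in the ethyl member, methoxymethyl in the methoxymethyl member. It stands on C6 on both sides, directly on an atom whose bonds change. In the methoxymethyl member, a methylene links C6 to the ether oxygen, and in the ethyl member a methylene links C6 to a methyl.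

Right-hand side less left-hand side, taken between the reactant and the product, each at its lowest located minimum: that is either member's reaction energy; gas phase and electronic energy are common to the four reaction energies; structures are not part of the comparison: reactants and products are those optimised at B3LYP-D3(BJ)/def2-SVP for both levels; a difference of 1.0 kcal/mol or less is too close to call; above that, the lower reaction energy is the more negative or less positive one.

At B3LYP/def2-SVP, 0.2 kcal/mol is computed as the reaction energy of the ethyl member, -4.2 kcal/mol as that of the methoxymethyl member: the methoxymethyl member is lower in reaction energy by 4.4 kcal/mol.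

At B3LYP-D3(BJ)/def2-SVP the ethyl member shows a reaction energy of -0.1 kcal/mol, the methoxymethyl member one of -3.8 kcal/mol; the methoxymethyl member's reaction energy is the lower of the two, by 3.7 kcal/mol.

The difference, the methoxymethyl member's reaction energy less the ethyl member's, is what a formal exchange would cost or give: the methoxymethyl member's reaction forwards together with the ethyl member's backwards.

The step from B3LYP/def2-SVP to B3LYP-D3(BJ)/def2-SVP changes the reaction energy of the ethyl member by -0.3 kcal/mol and that of the methoxymethyl member by +0.4 kcal/mol; the difference was -4.4 kcal/mol and becomes -3.7 kcal/mol: a change of 0.7 kcal/mol.

For this class the count runs over 350 pairs, which draw on 307 reactions: the median sizes are 0.6 kcal/mol for the shift of a reaction energy and 0.4 kcal/mol for the change of a difference; in eight pairs out of ten the change stays at 0.8 kcal/mol or less; 253 pairs can be ranked at B3LYP/def2-SVP, and at B3LYP-D3(BJ)/def2-SVP the ranking is unchanged in 238, reversed in none and lost, as too close, in 15; this pair is one of the pairs counted for the class.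

If a further pair from the class is to be judged, the difference at B3LYP-D3(BJ)/def2-SVP can be put equal to the one at B3LYP/def2-SVP, a rule that is off by 0.8 kcal/mol or less eight times out of ten; of the 253 ranked pairs the ranking survives in 238; one reaction energy alone shifts by 0.6 kcal/mol in the median, more than the 0.4 kcal/mol of a difference but short of double; the 0.8 kcal/mol reflects how the differences scatter, not how accurate either level is.

The rule, applied to this pair, misses by 0.7 kcal/mol, within the 0.8 kcal/mol allowed; and the methoxymethyl member keeps the lower reaction energy from B3LYP/def2-SVP to B3LYP-D3(BJ)/def2-SVP.

How often such an estimate holds was counted on some computed cases of the class; for further cases it may hold less often.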